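`[CH2:4]=[CH2:10].Fc1c(F)c(F)c([C:7](=[O:9])[O:2][OH:5])c(F)c1F`

Start with what sits on the reacting atoms, because that is all you need at the beginning. C4 and C10 are joined by a double bond, and each carries two hydrogens and nothing else. O5 stands at the end of a peroxy chain: it holds H5 and is bonded to O2. O2 stands on C7, a carbonyl carbon whose carbonyl oxygen is O9. C7 also bears a six-membered carbon ring with five fluorine atoms. The step as drawn runs `[CH2:4]=[CH2:10].Fc1c(F)c(F)c([C:7](=[O:9])[O:2][OH:5])c(F)c1F>>[CH2:4]1[CH2:10][O:5]1.Fc1c(F)c(F)c([C:7]([OH:9])=[O:2])c(F)c1F`. As drawn, from left to right, this step is an epoxidation of an alkene by a peracid (the Prilezhaev reaction).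

What has to change? C4-O5 and C10-O5 form, and the right-hand side shows a three-membered ring of one oxygen and two carbons. O5-O2 breaks. O5-H5 breaks as well, and H5-O9 forms. C4-C10 drops to a single bond. O2-C7 rises to a double bond, while C7-O9 drops to a single bond.

The saddle point and the minima on both sides were optimised at B3LYP-D3(BJ)/def2-SVP, and every other level is a single point on those geometries. So you have two questions. How high is the barrier at each level? How far does each one stand from the barrier at the geometry's own level?

What follows is electronic energy at B3LYP-D3(BJ)/def2-SVP in the gas phase wherever nothing else is named, with each barrier counted from the separated molecules. The calculation opens with a barrier of 12.9 kcal/mol at B3LYP-D3(BJ)/def2-SVP in the gas phase, in electronic energy, above the separated molecules. The same method with another basis set gives a barrier of 10.5 kcal/mol at B3LYP-D3(BJ)/6-31G(d)//B3LYP-D3(BJ)/def2-SVP in the gas phase, in electronic energy, above the separated molecules. What of the remaining three levels? You meet a barrier of 16.2 kcal/mol at PBE0-D3(BJ)/def2-TZVP//B3LYP-D3(BJ)/def2-SVP in the gas phase, in electronic energy, above the separated molecules. Next comes a barrier of 24.3 kcal/mol at M06-2X/6-311+G(d,p)//B3LYP-D3(BJ)/def2-SVP in the gas phase, in electronic energy, above the separated molecules, and then a barrier of 22.5 kcal/mol at ωB97M-V/def2-TZVP//B3LYP-D3(BJ)/def2-SVP in the gas phase, in electronic energy, above the separated molecules.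

Now the two ends of the step. How do the separate products stand against the separate reactants? The geometry's own level has a reaction energy of -47.8 kcal/mol at B3LYP-D3(BJ)/def2-SVP in the gas phase, in electronic energy, between the separate, relaxed molecules of the two sides. With the other basis set you read a reaction energy of -46.7 kcal/mol at B3LYP-D3(BJ)/6-31G(d)//B3LYP-D3(BJ)/def2-SVP in the gas phase, in electronic energy, between the separate, relaxed molecules of the two sides. The remaining levels give a reaction energy of -51.2 kcal/mol at PBE0-D3(BJ)/def2-TZVP//B3LYP-D3(BJ)/def2-SVP in the gas phase, in electronic energy, between the separate, relaxed molecules of the two sides. After that stands a reaction energy of -55.2 kcal/mol at M06-2X/6-311+G(d,p)//B3LYP-D3(BJ)/def2-SVP in the gas phase, in electronic energy, between the separate, relaxed molecules of the two sides, and then a reaction energy of -49.3 kcal/mol at ωB97M-V/def2-TZVP//B3LYP-D3(BJ)/def2-SVP in the gas phase, in electronic energy, between the separate, relaxed molecules of the two sides.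

Back to the barriers, in the same order, for the second question. Set against B3LYP-D3(BJ)/def2-SVP, B3LYP-D3(BJ)/6-31G(d)//B3LYP-D3(BJ)/def2-SVP lowers the barrier, counted from the separated molecules, by 2.4 kcal/mol, both in electronic energy in the gas phase. Take the next level: set against B3LYP-D3(BJ)/def2-SVP, PBE0-D3(BJ)/def2-TZVP//B3LYP-D3(BJ)/def2-SVP raises the barrier, counted from the separated molecules, by 3.3 kcal/mol, both in electronic energy in the gas phase. Then, set against B3LYP-D3(BJ)/def2-SVP, M06-2X/6-311+G(d,p)//B3LYP-D3(BJ)/def2-SVP raises the barrier, counted from the separated molecules, by 11.4 kcal/mol, both in electronic energy in the gas phase. And for the final level, set against B3LYP-D3(BJ)/def2-SVP, ωB97M-V/def2-TZVP//B3LYP-D3(BJ)/def2-SVP raises the barrier, counted from the separated molecules, by 9.6 kcal/mol, both in electronic energy in the gas phase.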